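`C[Si](C)(C)[C@@:6]1(C)[CH2:3][CH:2]=[N:8]1>>C[Si](C)(C)/[C:6](C)=[N:8]/[CH:2]=[CH2:3]`

`CC(=O)O[C@:6]1(C)[CH2:3][CH:2]=[N:8]1>>CC(=O)O/[C:6](C)=[N:8]/[CH:2]=[CH2:3]`

As drawn, from left to right, either reaction is a four-electron ring opening of a 1-azetine.

Same in both: the reactant is a four-membered ring of three carbons and one nitrogen, with one carbon-nitrogen double bond in the ring. Going round it: C6 is quaternary and carries a methyl group, C3 is a methylene, C2 has one hydrogen and a double bond to N8, and N8 is bonded back to C6. Same bond work in both, too: C3-C6 breaks, and nothing new forms as drawn. C3-C2 rises to a double bond, N8-C6 rises to a double bond, and C2-N8 drops to a single bond. The one change is the other substituent on C6: trimethylsilyl in the trimethylsilyl member, joined through silicon, and acetoxy in the acetoxy member, joined through its single-bonded oxygen. Either way, the group sits directly on an atom that loses a bond. Each product is an open chain: a vinyl group on N8, and C6 as the imine carbon, still bearing the methyl and the varied group.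

The zero of both barriers is the reactant at its lowest located minimum; the barriers are given in electronic energy, all of them at B3LYP-D3(BJ)/def2-SVP; which barrier is the lower is said only for gaps over 1.0 kcal/mol; one set of geometries, from the gas phase, serves both media.

In the gas phase the calculation gives 36.8 kcal/mol for the trimethylsilyl member and 28.8 kcal/mol for the acetoxy member; the acetoxy member's is the lower by 8.0 kcal/mol.

The trimethylsilyl member's barrier stands at 37.3 kcal/mol and the acetoxy member's at 30.1 kcal/mol in a conductor-like polarizable continuum model of acetonitrile; the gap is 7.2 kcal/mol, and the lower barrier is the acetoxy member's.

The barriers move by +0.5 kcal/mol for the trimethylsilyl member and by +1.3 kcal/mol for the acetoxy member between the gas phase and the conductor-like model of acetonitrile; the gap between the two, counted as the acetoxy member's barrier less the trimethylsilyl member's, changes from -8.0 kcal/mol to -7.2 kcal/mol, by 0.8 kcal/mol.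

For the 399 pairs counted in this class, which 336 reactions make up, a gap moves by 0.4 kcal/mol in the median where a barrier moves by 0.4 kcal/mol (sizes alone), and by 0.9 kcal/mol or less in eight pairs of ten; among the 266 pairs with a called gap in the gas phase the order is the same in the conductor-like model of acetonitrile for 248, the other way round for none and too close to call for 18; this pair is one of those counted.

As for a further pair of this class, what the gap is in the gas phase serves as the estimate in the conductor-like model of acetonitrile, and eight of ten stay within 0.9 kcal/mol of that; a single barrier moves no further here than a gap: 0.4 kcal/mol in the median against 0.4 kcal/mol; what is counted is what the change of medium does to a pair's gap, not the error of the continuum model.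

For this pair the gap's move is 0.8 kcal/mol: within the 0.9 kcal/mol that covers eight cases of ten; and the order stands: the lower barrier is the acetoxy member's in the gas phase and in the conductor-like model of acetonitrile.

How often such an estimate holds was counted on some computed cases of the class; for further cases it may hold less often.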